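The bonds to be made and broken are read from the labelled reaction `c1cncc([C:8]([CH:7]=[CH2:9])=[N+:5]=[N-:4])c1>>c1cncc([C:8]2=[CH:7][CH2:9][N:4]=[N:5]2)c1`. The step drawn here, read from left to right, is a 1,5-electrocyclisation of a vinyldiazo compound to a 3H-pyrazole. The reactant `[CH2:9]=[CH:7][C:8](=[N+:5]=[N-:4])c1cccnc1` is a diazo compound with its diazo carbon at C8; the chain runs from C8 through N5 to the terminal N4, with a formal positive charge on N5 and a formal negative charge on N4. C8 also bears two carbon substituents: a vinyl group, in which C7 is joined by a double bond to the methylene end C9, and a pyridine ring, attached through the ring carbon next but one to the ring nitrogen. C7 carries one hydrogen and C9 two. The one bond to be made is C9-N4, between the two ends of the five-atom chain C9, C7, C8, N5, N4, and no drawn bond breaks. C7-C8 rises to a double bond, and C9-C7 and C8-N5 each drop to a single bond. The product `[CH:7]1=[C:8](c2cccnc2)[N:5]=[N:4][CH2:9]1` holds a new five-membered ring, closed by C9-N4, and carries no formal charges; C9 is now a ring methylene bonded to N4, and C8 bears the pyridine ring at the new carbon-carbon double bond. Electronic energies in the gas phase, barriers from the reactant at its lowest located minimum; both levels on geometries from B3LYP-D3(BJ)/def2-SVP. Between M06-2X/def2-TZVP and ωB97M-V/def2-TZVP this step's barrier moves by -3.1 kcal/mol: from 27.8 kcal/mol to 24.7 kcal/mol. That move has a median of -3.4 kcal/mol in its class (65 steps computed alike) and runs from -3.8 kcal/mol to -3.0 kcal/mol in eight of ten: this step lies inside that span. For a next step of this class computed alike, add the class's median to its barrier at M06-2X/def2-TZVP and allow 0.4 kcal/mol either way for the barrier at ωB97M-V/def2-TZVP: the sum lay that near in eight of ten or more of the steps counted. If nothing is added, this step's barrier at M06-2X/def2-TZVP is 3.1 kcal/mol off the one at ωB97M-V/def2-TZVP; once the median is added the distance is 0.3 kcal/mol (the sum: 24.4 kcal/mol): within the allowance. This step is one of the 65 steps counted.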